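On seeing `c12ccccc1nc(/[CH:3]=[CH:5]/C(=O)c1c3OC(C)(C=Cc3c(cc1)OC)C)cc2.[cH:9]1o[cH:8][cH:2][cH:4]1>>[C@@H:3]1([C@@H:9]2[CH:4]=[CH:2][C@@H:8](O2)[C@@H:5]1C(c1c2c(C=CC(O2)(C)C)c(cc1)OC)=O)c1nc2c(cc1)cccc2`, the forecaster reasoned that the furan would add across the enone double bond in one concerted but unsymmetrical event. The forecaster judged furan a poor diene because the addition would sacrifice its aromatic stabilisation. It argued that each alkene carbon carried an acceptor. The aroyl carbonyl should polarise C3 and make it the more electrophilic site. The quinolinyl ring would direct attack towards C5 but was expected to be the weaker acceptor. The forecaster reasoned that the methoxy and ring-oxygen substituents would deactivate the aroyl group. It also assumed that a twist of this group would reduce the polarisation without reversing it. The forecaster concluded that C3-C9 would be the more advanced bond and that C5-C8 would be clearly less advanced. For the barrier, the forecaster reasoned from a simple furan addition to an activated monosubstituted alkene. It expected substituents at both alkene carbons to raise the cost. Conjugation of the enone with the quinoline should be partly lost on pyramidalisation. The forecaster also reasoned that contact between furan and the large aromatic surfaces would stabilise the initial pair and that part of this would be lost in the compact transition state. It concluded that these factors would lift the barrier above that of the simple case.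

The drawing shows a Diels-Alder reaction. C3 and C5 are the alkene carbons of the substrate, and C9 and C8 are the two furan carbons bonded to oxygen. In the product, C3-C9 and C5-C8 are single bonds, C5-C3, C9-C4 and C2-C8 have dropped to single bonds, C4-C2 is a double bond and the oxygen bridges C8 and C9. The origin of energies and coordinates is OrbMol v2, a neural network potential. The potential mimics ωB97M-V/def2-TZVPD. A small network trained on related steps at the potential's target DFT level corrected geometries and energies alike. Barriers are counted from the partners' complex, as gas-phase electronic energy.

In the calculation this step has an activation barrier of 23.4 kcal/mol. The blind guess of 25.0 kcal/mol for the barrier ended up 1.6 kcal/mol too high. The step comes with a -5.0 kcal/mol reaction energy from the first minimum to the last. The start is one located arrangement of the partners, in one conformer, which need not be the lowest.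

GFN2-xTB yielded both the charges and the Wiberg bond orders. The two new bonds stand at a bond order of 0.38 for C3-C9 at the saddle point and a bond order of 0.35 for C5-C8. The alkene bond shows a bond order of 1.38 for C5-C3. The furan ring carbons carry a bond order of 1.30 for C9-C4, a bond order of 1.56 for C4-C2 and a bond order of 1.30 for C2-C8. Between the partners, the furan has given up electron density at the saddle point, and the substrate has taken up electron density at the transition state.

The product has C3-C9 of length 1.57 Å at the product end and C5-C8 measuring 1.57 Å at the product end of the path. The saddle point has a C3-C9 distance of 2.08 Å. The forecast of 2.05 Å for C3-C9 ended up 0.03 Å too short. The companion bond has C5-C8 measuring 2.13 Å at the saddle. The guess of 2.45 Å for C5-C8 proved 0.32 Å too long. The carbonyl group on the alkene lies under the diene (endo), and the other approach is not told here.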